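Let's put the reaction on the board and read the groups first: `C/[N+:5]([CH2-:8])=[CH:7]\[C:9](C)=O.C[C:3]#[C:4]c1ccoc1>>C[N:5]1[CH2:8][C:4](c2ccoc2)=[C:3](C)[C@H:7]1[C:9](C)=O`. C7 carries an acetyl group, and its neighbour N5 carries a methyl group. The other end, C8, is a methylene end. On the alkyne, C3 bears a methyl group and C4 bears a furan ring.

As drawn, from left to right, this step is a 1,3-dipolar cycloaddition of an azomethine ylide to an alkyne.

Two bonds must form, C7-C3 and C8-C4, while C3-C4 goes from a triple bond to a double bond and N5-C7 goes from a double bond to a single bond. The product carries a five-membered ring with the nitrogen in it.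

How high should the climb be? The forecaster reasoned that the acetyl group stabilises the ylide by delocalising its negative charge. It reasoned that part of this delocalisation is lost at the transition state as C7 pyramidalises. The forecaster thought that the furan ring and the methyl group are mild donors, and that the orbital match with a stabilised ylide should be only moderate. The forecaster expected a barrier clearly above that of a reaction with an electron-poor dipolarophile, and it reasoned that early bond formation should limit that barrier.

For the overall energy, the forecaster reasoned that turning a triple bond and a delocalised ylide into two new single bonds, a ring double bond and an amine nitrogen should be strongly exothermic. It expected the lost conjugation with the acetyl group to trim this only slightly.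

Now we need an energy scale. Energies are given in electronic energy at ωB97M-V/def2-TZVP//B3LYP-D3(BJ)/def2-SVP in the gas phase and a barrier is counted from the separated molecules, unless something else is named.

For the saddle point of this step the calculation gives a 7.0 kcal/mol barrier in electronic energy above the separated molecules at ωB97M-V/def2-TZVP//B3LYP-D3(BJ)/def2-SVP in the gas phase. The blind forecast of 14.0 kcal/mol for the barrier in electronic energy above the separated molecules at ωB97M-V/def2-TZVP//B3LYP-D3(BJ)/def2-SVP in the gas phase lies 7.0 kcal/mol over the calculated value.

We keep those geometries and vary the method, and one set of structures, the saddle point and the minima on both sides as optimised at B3LYP-D3(BJ)/def2-SVP, gives a barrier in electronic energy above the separated molecules in the gas phase of 4.3 kcal/mol at B3LYP-D3(BJ)/def2-SVP, 7.2 kcal/mol at B3LYP-D3(BJ)/def2-TZVP, 6.3 kcal/mol at M06-2X/6-311+G(d,p), 8.7 kcal/mol at ωB97X-D/def2-TZVP and 7.0 kcal/mol at ωB97M-V/def2-TZVP. Taking the shifts one at a time, going from B3LYP-D3(BJ)/def2-SVP to B3LYP-D3(BJ)/def2-TZVP//B3LYP-D3(BJ)/def2-SVP, in electronic energy in the gas phase, raises the barrier, counted from the separated molecules, by 2.9 kcal/mol. Next, going from B3LYP-D3(BJ)/def2-SVP to M06-2X/6-311+G(d,p)//B3LYP-D3(BJ)/def2-SVP, in electronic energy in the gas phase, raises the barrier, counted from the separated molecules, by 2.0 kcal/mol. And going from B3LYP-D3(BJ)/def2-SVP to ωB97X-D/def2-TZVP//B3LYP-D3(BJ)/def2-SVP, in electronic energy in the gas phase, raises the barrier, counted from the separated molecules, by 4.4 kcal/mol.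

Now to where the step leads. The path closes on a reaction energy that comes to -62.3 kcal/mol in electronic energy between the minima at the two ends of the path at ωB97M-V/def2-TZVP//B3LYP-D3(BJ)/def2-SVP in the gas phase. We also note a reaction energy that comes to -55.4 kcal/mol in electronic energy between the minima at the two ends of the path at B3LYP-D3(BJ)/def2-SVP in the gas phase. We then write down a reaction energy that comes to -74.3 kcal/mol in electronic energy between the separate, relaxed molecules of the two sides at ωB97M-V/def2-TZVP//B3LYP-D3(BJ)/def2-SVP in the gas phase. The blind forecast of -57.0 kcal/mol for the reaction energy in electronic energy between the separate, relaxed molecules of the two sides at ωB97M-V/def2-TZVP//B3LYP-D3(BJ)/def2-SVP in the gas phase lies 17.3 kcal/mol over the calculated value.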